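`C[N+:6](=[CH2:5])[N-:2]C(=O)C(F)(F)F.C/[CH:8]=[CH:3]\[N+](=O)[O-]`

The bonds to make are C5-C8 and N2-C3, in this reaction: `C[N+:6](=[CH2:5])[N-:2]C(=O)C(F)(F)F.C/[CH:8]=[CH:3]\[N+](=O)[O-]>>C[N:6]1[CH2:5][C@@H:8](C)[C@@H:3]([N+](=O)[O-])[N:2]1C(=O)C(F)(F)F`. As drawn, from left to right, this step is a 1,3-dipolar cycloaddition of an azomethine imine to an alkene. On the left, the azomethine imine `[CH2:5]=[N+:6](C)[N-:2]C(=O)C(F)(F)F` has C5 as a methylene end, doubly bonded to N6. N6 carries a methyl group and the formal positive charge. N2, joined to N6, carries the formal negative charge and a trifluoroacetyl group, a carbonyl carbon bearing a trifluoromethyl group. Its partner is the alkene `C/[CH:8]=[CH:3]\[N+](=O)[O-]`, with C3 and C8 doubly bonded to each other. C3 bears the nitro group and one hydrogen, C8 bears a methyl group and one hydrogen, and the methyl and nitro groups are drawn cis across the double bond. On the right stands a single molecule, `C[C@@H:8]1[CH2:5][N:6](C)[N:2](C(=O)C(F)(F)F)[C@@H:3]1[N+](=O)[O-]`, which holds every atom of both partners. It is a saturated five-membered ring with two neighbouring nitrogens, a pyrazolidine. C5-C8 forms, linking the methylene carbon to the carbon with the methyl group. N2-C3 forms, linking the acylated nitrogen to the carbon with the nitro group. C5-N6 drops to a single bond. C8-C3 drops to a single bond. N6 now has three single bonds and no formal charge. N2 has no formal charge either, and its three bonds go to N6, C3 and the carbonyl carbon. C8 and C3 are both stereocentres in the product as drawn. By reaction energy is meant the difference between the separate, relaxed molecules of the two sides; all energies are electronic energies in the gas phase; the geometries come from B3LYP-D3(BJ)/def2-SVP and stay the same at both levels. At B3LYP/def2-SVP this step's reaction energy is -35.1 kcal/mol; at B3LYP-D3(BJ)/def2-SVP it is -45.2 kcal/mol; that is a shift of -10.1 kcal/mol. In this class, with 238 steps counted, the median shift is -8.8 kcal/mol and eight of ten fall between -10.7 kcal/mol and -7.3 kcal/mol; this step is among those counted and lies inside that span. For a further step in this class, its reaction energy at B3LYP/def2-SVP less 8.8 kcal/mol stands for the one at B3LYP-D3(BJ)/def2-SVP, usually to within 1.9 kcal/mol, as far as that span reaches from the median; that margin is on the change of level alone. This step by the rule: -35.1 kcal/mol less 8.8 kcal/mol comes to -43.9 kcal/mol; at B3LYP-D3(BJ)/def2-SVP the calculation gives -45.2 kcal/mol; the difference, 1.3 kcal/mol, is inside the margin.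

How often such an estimate holds was counted on some computed cases of the class; for further cases it may hold less often.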